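Notes on this step, drawing first, with an eye on what sits at the reacting atoms: `[cH:9]1[cH:11][cH:2][n:10][n:3][cH:6]1.CC[C:7](C)=[CH2:4]>>CC[C@:7]1(C)[C@H:6]2[CH:9]=[CH:11][C@H:2]([N:10]=[N:3]2)[CH2:4]1`. In the six-membered ring, C2 and C6 each carry one hydrogen. C2 is bonded to N10 and C11, C6 to N3 and C9, and N10 and N3 are bonded to each other. So each reacting ring carbon has a nitrogen right beside it. On the alkene, C4 is a bare methylene end, while C7 carries a methyl and an ethyl group. Two bonds form, C2-C4 and C6-C7, and C4-C7 drops to a single bond. In the product as drawn, N10 and N3 share a double bond, and so do C9 and C11.

The step drawn here, read from left to right, is a Diels-Alder reaction of an azine with an alkene.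

The forecaster argued that a weakly donating alkene would be a poor match for an electron-poor ring. It reasoned that the ring would have to surrender its stabilisation on the climb, and it guessed a value for the barrier from those two costs. The forecaster expected C2-C4 to change before C6-C7. It reasoned that C4 would carry the larger lobe of the alkene's donor orbital, and it expected C7 to come in more reluctantly. The forecaster judged that the ring would lose part of its stabilisation before bond formation paid off, and it expected a central transition state. One stage with a single saddle and no intermediate was expected.

Now the path itself. Unless something else is named, an energy here is an electronic energy at B3LYP-D3(BJ)/def2-SVP in the gas phase, and a barrier is counted from the complex of the two partners. The bond orders are of Wiberg's kind, in the IAO basis.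

Keep an eye on the pairs C2, C4 and C6, C7: 27% into the stretch of the path in which the bonds change, the electronic energy at B3LYP-D3(BJ)/def2-SVP in the gas phase stands at 23.4 kcal/mol above the complex of the two partners; C2-C4 is 2.33 Å long (bond order 0.17), C6-C7 is 2.46 Å long (0.13).

Where does the transition state lie? The transition state comes at 53% of the stretch of the path in which the bonds change. The blind forecast that the transition state would be central holds: the two forming bonds have made 45% of their change in bond order at the transition state, on average: by that measure (under 40% early, over 60% late) it is central; where it lies on the way, in per cent of the stretch, is another measure.

How high is the top? A second level gives a barrier of 31.4 kcal/mol in electronic energy above the complex of the two partners at ωB97M-V/def2-TZVP//B3LYP-D3(BJ)/def2-SVP in the gas phase. The path's own level gives a barrier of 30.0 kcal/mol in electronic energy above the complex of the two partners at B3LYP-D3(BJ)/def2-SVP in the gas phase. The blind forecast of 30.0 kcal/mol for the barrier in electronic energy above the complex of the two partners at B3LYP-D3(BJ)/def2-SVP in the gas phase was exactly right, which counts as a hit.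

As for the sequence, the blind forecast that C2-C4 would change before C6-C7 along the path has the numbers leaning in its favour: they put C2-C4 ahead, though not by enough on every measure for a firm call. Shape of the path: the forecast that the path would run in one stage holds: the path runs in one stage.

Past the top, back to the same two pairs of atoms, C2, C4 and C6, C7: 74% into the stretch of the path in which the bonds change, the electronic energy at B3LYP-D3(BJ)/def2-SVP in the gas phase stands at 22.9 kcal/mol above the complex of the two partners; C2-C4 is 1.81 Å long (bond order 0.76), C6-C7 is 2.03 Å long (0.62).

Worth noting: the point at 74% of that stretch is not the path's end: its energy stands 22.9 kcal/mol above the minimum at the product end of the path. Overall the calculation has a reaction energy of 0.0 kcal/mol in electronic energy between the minima at the two ends of the path at B3LYP-D3(BJ)/def2-SVP in the gas phase. On the same geometries the more reliable ωB97M-V/def2-TZVP gives this step a reaction energy of -6.4 kcal/mol.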